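`C=C[CH2:4][CH2:5][O:1][C:7](C)=[O:9]>>C=C[CH:4]=[CH2:5].C[C:7](=[O:1])[OH:9]`

`C[C:7](=[O:9])[O:1][CH2:5][CH2:4]CCl>>C[C:7]([OH:9])=[O:1].ClC[CH:4]=[CH2:5]`

As drawn, from left to right, either reaction is an ester pyrolysis (syn elimination of an acid from a carboxylic or carbonic ester).

One change separates the two esters: on C4 the but-3-enyl member carries an ethenyl group, the 3-chloropropyl member a chloromethyl group. C4 is a reacting atom, so the changed group sits directly on an atom that loses a bond. The molecules are but-3-enyl acetate and 3-chloropropyl acetate: C7 is the acetyl carbonyl carbon, O9 its carbonyl oxygen, O1 the ester oxygen, C5 the methylene carbon on O1, and C4 the next carbon along, bearing H4. In both members H4-O9 forms, H4-C4 breaks and C5-O1 breaks. C4-C5 rises to a double bond, O1-C7 rises to a double bond, and C7-O9 drops to a single bond. H4, C4, C5, O1, C7 and O9 make up a ring of six atoms at the transition state. Both members give acetic acid; the alkene product is butadiene from the but-3-enyl member and allyl chloride from the 3-chloropropyl member.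

The two barriers have one kind of zero: the reactant at its lowest located minimum; both levels are asked on one set of geometries, optimised at B3LYP-D3(BJ)/def2-SVP; the numbers compared are electronic energies in the gas phase; a gap is called only where it is larger than 1.0 kcal/mol.

At M06-2X/def2-TZVP the calculation gives 51.7 kcal/mol for the but-3-enyl member and 54.4 kcal/mol for the 3-chloropropyl member; between the two lies a gap of 2.7 kcal/mol, the but-3-enyl member being the lower.

At ωB97M-V/def2-TZVP one finds a barrier of 49.9 kcal/mol for the but-3-enyl member and of 52.2 kcal/mol for the 3-chloropropyl member: the two lie 2.3 kcal/mol apart, and the but-3-enyl member has the lower barrier.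

From M06-2X/def2-TZVP to ωB97M-V/def2-TZVP the but-3-enyl member's barrier moves by -1.8 kcal/mol and the 3-chloropropyl member's by -2.2 kcal/mol: the gap (the 3-chloropropyl member's barrier less the but-3-enyl member's) goes from +2.7 kcal/mol to +2.3 kcal/mol and so moves by 0.4 kcal/mol.

With 154 pairs of 164 reactions of this class counted, a barrier's move has a median size of 2.5 kcal/mol, a gap's move one of 0.3 kcal/mol, and eight of ten gaps move by no more than 0.8 kcal/mol; counted over the 100 pairs whose gap is called at M06-2X/def2-TZVP: the same order at ωB97M-V/def2-TZVP in 98, the other order in none, too close to call in 2; the count holds this pair too.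

For a further pair of this class, carry the gap over from M06-2X/def2-TZVP to ωB97M-V/def2-TZVP unchanged and allow 0.8 kcal/mol, which covers eight cases of ten; a single barrier is another matter: its median move, 2.5 kcal/mol, is at least twice the gap's, 0.3 kcal/mol; none of these numbers says how accurate either level is.

Here the gap moves by 0.4 kcal/mol and so lies within the 0.8 kcal/mol that eight of ten keep; and the order stands: the lower barrier is the but-3-enyl member's at M06-2X/def2-TZVP and at ωB97M-V/def2-TZVP.

How often such an estimate holds was counted on some computed cases of the class; for further cases it may hold less often.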